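I look at the drawing first: `ClC(Cl)(Cl)[C:6](=[NH:1])[O:4][CH2:3]/[CH:2]=[CH:7]/c1ccc(Br)cc1>>ClC(Cl)(Cl)[C:6]([NH:1][C@H:7](c1ccc(Br)cc1)[CH:2]=[CH2:3])=[O:4]`.

C6 carries the trichloromethyl group and is bonded to both N1 and O4. N1 has one hydrogen and a double bond to C6. O4 is bonded to C3, a methylene carbon, and C3 is bonded to C2. C2 is double-bonded to C7, and C7 carries the bromophenyl ring.

Now the changes. N1-C7 forms. O4-C3 breaks. C2-C7 drops to a single bond and C3-C2 rises to a double bond. C6-O4 rises to a double bond and N1-C6 drops to a single bond. I commit to that picture.

As drawn, from left to right, this step is a [3,3]-sigmatropic rearrangement of an allylic imidate to an amide (the Overman type).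

I count the ring: N1, C6, O4, C3, C2 and C7 make six atoms, and at the transition state they lie roughly as in the chair form of cyclohexane.

What could one foresee from the structures alone? The forecaster reasoned that the bromophenyl group would stabilise the character building up at C7 and so ease the barrier. The forecaster reasoned that the amide with its strong carbonyl should make the product considerably more stable. It reasoned that the lost conjugation of the alkene with the ring would offset a part of that gain.

How high is the climb? I fix my ground: what follows is electronic energy at ωB97M-V/def2-TZVP on geometries from B3LYP-D3(BJ)/def2-SVP in the gas phase wherever nothing else is named, with each barrier counted from the reactant at its lowest located minimum.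

I start with the bare number, and the calculation has a 35.1 kcal/mol barrier in electronic energy above the reactant at its lowest located minimum at ωB97M-V/def2-TZVP//B3LYP-D3(BJ)/def2-SVP in the gas phase.

The blind forecast of 28.0 kcal/mol for the barrier in electronic energy above the reactant at its lowest located minimum at ωB97M-V/def2-TZVP//B3LYP-D3(BJ)/def2-SVP in the gas phase lies 7.1 kcal/mol under the calculated value.

I add zero-point energy and arrive at a 33.6 kcal/mol barrier in electronic energy with zero-point energy above the reactant at its lowest located minimum at ωB97M-V/def2-TZVP//B3LYP-D3(BJ)/def2-SVP in the gas phase.

Enthalpy is my next stop, with a 33.3 kcal/mol barrier in enthalpy above the reactant at its lowest located minimum at ωB97M-V/def2-TZVP//B3LYP-D3(BJ)/def2-SVP in the gas phase.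

The free energy of activation is the difference in free energy between the saddle point and the reactant, the quantity that enters the rate constant in transition-state theory.

I take it in its plain form first, as a 35.4 kcal/mol barrier in free energy (harmonic, 1 atm) above the reactant at its lowest located minimum at ωB97M-V/def2-TZVP//B3LYP-D3(BJ)/def2-SVP in the gas phase.

I switch the standard state and write down a 35.4 kcal/mol barrier in free energy (harmonic, 1 M) above the reactant at its lowest located minimum at ωB97M-V/def2-TZVP//B3LYP-D3(BJ)/def2-SVP in the gas phase.

Now the low modes: I note a 34.7 kcal/mol barrier in free energy (low modes after Grimme, 1 atm) above the reactant at its lowest located minimum at ωB97M-V/def2-TZVP//B3LYP-D3(BJ)/def2-SVP in the gas phase.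

I switch the standard state once more and reach a 34.7 kcal/mol barrier in free energy (low modes after Grimme, 1 M) above the reactant at its lowest located minimum at ωB97M-V/def2-TZVP//B3LYP-D3(BJ)/def2-SVP in the gas phase.

Where does the count begin? Every barrier so far starts from the reactant at its lowest located minimum. The minimum at the reactant end of the path is a starting point of its own. From that point I read a 34.9 kcal/mol barrier in electronic energy above the minimum at the reactant end of the path at ωB97M-V/def2-TZVP//B3LYP-D3(BJ)/def2-SVP in the gas phase.

Last question: where does the step lead?

The step has a reaction energy of -12.9 kcal/mol in electronic energy between the minima at the two ends of the path at ωB97M-V/def2-TZVP//B3LYP-D3(BJ)/def2-SVP in the gas phase.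

I note a reaction energy of -12.9 kcal/mol in electronic energy between the minima at the two ends of the path at B3LYP-D3(BJ)/def2-SVP in the gas phase.

I also take a reaction energy of -14.6 kcal/mol in electronic energy between the separate, relaxed molecules of the two sides at ωB97M-V/def2-TZVP//B3LYP-D3(BJ)/def2-SVP in the gas phase.

The blind forecast of -16.0 kcal/mol for the reaction energy in electronic energy between the separate, relaxed molecules of the two sides at ωB97M-V/def2-TZVP//B3LYP-D3(BJ)/def2-SVP in the gas phase lies 1.4 kcal/mol under the calculated value and counts as a hit.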